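The reactant `C[CH:2]([CH:3]=O)[CH:5](O)[CH2:7]O` carries four reacting carbons in a row, C3, C2, C5 and C7. C3 is the carbon of the aldehyde group. C2 bears a methyl group. C5 bears a hydroxyl group, and C7 is a methylene carbon with a hydroxyl group of its own. The products are the enol `C/[CH:2]=[CH:5]\O` and the hydroxy aldehyde `O=[CH:3][CH2:7]O`. Reading one side against the other, the two outer bonds of the chain go: C2-C3 breaks and C5-C7 breaks. The two former chain ends are joined, so that C7-C3 forms, and C5-C2 rises to a double bond. No hydrogen changes its place. At the transition state the reacting atoms form a ring of four atoms.

From the structures alone, the forecaster reasoned that two single bonds would have to be exchanged thermally through a four-membered cyclic array. It reasoned that such an exchange should have no easy route and should be costly without a metal or an acid. The aldehyde group at C3 was thought to help by accepting electron density, and the hydroxyl group on C5 was expected to steady the carbon that gives up C7. The forecaster judged that both effects should count for little against the price of the ring. On the sequence, the forecaster expected C3 to draw C7 toward itself so that C7-C3 would change before C5-C7. The forecaster pictured a saddle point that should be central, with making and breaking expected to fall into two stages on either side of it.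

Two conventions come before the numbers. For the energies, barriers are counted from the minimum at the reactant end of the path; unless something else is named they are given in electronic energy, in the gas phase, at B3LYP-D3(BJ)/def2-SVP. For the bonds, by bond order is meant the Wiberg bond order in the IAO basis.

The walk along the path begins at the reactant end, where the thing to look at is the distance between the two chain ends and the state of the two outer bonds: at 2% of the stretch of the path in which the bonds change the electronic energy at B3LYP-D3(BJ)/def2-SVP in the gas phase is 32.4 kcal/mol above the minimum at the reactant end of the path, with C7-C3 at 2.40 Å (bond order 0.03), C5-C7 at 1.83 Å (0.87), C2-C3 at 1.51 Å (0.97).

How high is the top of the path, and where on the path does it lie? The calculation finds a barrier in electronic energy above the minimum at the reactant end of the path at B3LYP-D3(BJ)/def2-SVP in the gas phase that comes to 78.4 kcal/mol. On the same geometries, the second level yields a barrier in electronic energy above the minimum at the reactant end of the path at ωB97M-V/def2-TZVP//B3LYP-D3(BJ)/def2-SVP in the gas phase that comes to 83.8 kcal/mol. Against that height, the blind forecast of 75.0 kcal/mol for the barrier in electronic energy above the minimum at the reactant end of the path at B3LYP-D3(BJ)/def2-SVP in the gas phase came out 3.4 kcal/mol too low. As for its place, the transition state comes at 48% of the stretch of the path in which the bonds change. The blind forecast that the transition state would be central holds: judged by how far the bond changes have come, the transition state is central.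

Beyond the top, the bond to watch is the one between C2 and the aldehyde carbon, beside the new link of the chain ends: at 74% of the stretch of the path in which the bonds change the electronic energy at B3LYP-D3(BJ)/def2-SVP in the gas phase is 54.0 kcal/mol above the minimum at the reactant end of the path, with C7-C3 at 1.64 Å (bond order 0.89), C5-C7 at 2.56 Å (0.01), C2-C3 at 1.92 Å (0.36).

What remains is the sequence of the bond changes. For the new bond and the bond to the aldehyde carbon, along the path C7-C3 changes before C2-C3. Among the two breaking bonds, along the path C5-C7 changes before C2-C3. Where the new bond and the bond at C5 are concerned, the blind forecast that C7-C3 would change before C5-C7 along the path has the numbers leaning against it: the bond orders at the points shown put C5-C7 ahead, though not by enough on every measure for a firm call. Concerning the overall course, the forecast that the path would run in two stages does not hold: the path runs in one stage.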